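Both reactions start from the same alkene, `[CH2:7]=[C:2](C)C`, in which C2 carries two methyl groups and C7 is a methylene end. Its partner is `[O-:4][N+:6]#[C:9]Cl` in the chloro member and `[CH:9]#[N+:6][O-:4]` in the hydrogen member, a chain of carbon, nitrogen and oxygen with a formal positive charge on N6 and a formal negative charge on O4. As drawn, C9 forms a new bond to C7 and O4 forms a new bond to C2, and the five-membered ring of `C[C:2]1(C)[CH2:7][C:9](Cl)=[N:6][O:4]1` or `C[C:2]1(C)[CH2:7][CH:9]=[N:6][O:4]1` results. The one difference is the group on C9: chlorine in one member, hydrogen in the other. That group sits on an atom that gains a bond. The methyl groups stand at the other end of the alkene, on C2, the atom that O4 reaches.

From these structures the forecaster reasoned that chlorine would draw density out of the carbon-nitrogen triple bond and lower the accepting orbital of the dipole. It reasoned that this should strengthen the interaction with the occupied orbital of the alkene at C7. The forecaster argued that lone pairs on chlorine should ease the bending of the dipole at C9 and reduce the distortion cost relative to hydrogen. The forecaster judged that any penalty from the size of chlorine would be small. The forecaster concluded that the chloro member would have the lower barrier, and it guessed a figure for the gap between the two members.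

Energies are given in electronic energy at ωB97M-V/def2-TZVP//B3LYP-D3(BJ)/def2-SVP in the gas phase, unless something else is named, and a barrier is counted from the separated molecules. The blind forecast that the chloro member would have the lower barrier holds: the barrier in electronic energy above the separated molecules at ωB97M-V/def2-TZVP//B3LYP-D3(BJ)/def2-SVP in the gas phase for the chloro member, 8.6 kcal/mol, is lower than that for the hydrogen member, 14.3 kcal/mol. In the calculation, the barrier in electronic energy above the separated molecules at ωB97M-V/def2-TZVP//B3LYP-D3(BJ)/def2-SVP in the gas phase of the chloro member lies 5.7 kcal/mol below that of the hydrogen member. The blind forecast of 1.5 kcal/mol for the gap by which the chloro member would lie below the other, both barriers taken in electronic energy above the separated molecules at ωB97M-V/def2-TZVP//B3LYP-D3(BJ)/def2-SVP in the gas phase, came out 4.2 kcal/mol too small. Alongside these, the barrier in electronic energy above the separated molecules at B3LYP-D3(BJ)/def2-SVP in the gas phase for the chloro member, 3.6 kcal/mol, is lower than that for the hydrogen member, 9.6 kcal/mol.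

The next questions concern the two transition states, in each of which the reacting atoms form a ring of five atoms. Bond orders are Wiberg bond orders in the IAO basis and charges are IAO charges, at B3LYP-D3(BJ)/def2-SVP. Chlorine stands on C9. The bond to ask about next is C9-C7, between that atom and the methylene end. C9-C7 at the transition state of the chloro member, 2.29 Å, is longer than that bond at the transition state of the hydrogen member, 2.21 Å. The other new bond is O4-C2, between the oxygen of the partner and the carbon with the two methyl groups. O4-C2 at the transition state of the hydrogen member, 2.48 Å, is shorter than that bond at the transition state of the chloro member, 2.55 Å. For the position of these two transition states along the path, the transition state is early in both members. At C9, the atom that carries the varied group, the charge on C9 at the transition state of the hydrogen member, -0.14 e, is more negative than that at the transition state of the chloro member, -0.06 e. Elsewhere in the reacting ring, the two members are about the same in the charge on O4, the charge on C7 and the charge on C2, all at the transition state. At the end of the step stand the two rings, and the reaction energy in electronic energy between the separate, relaxed molecules of the two sides at ωB97M-V/def2-TZVP//B3LYP-D3(BJ)/def2-SVP in the gas phase for the chloro member, -63.7 kcal/mol, is lower than that for the hydrogen member, -51.3 kcal/mol.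

Which of the two distances at the transition state goes with the lower barrier in this pair? In this pair the lower barrier in electronic energy above the separated molecules at ωB97M-V/def2-TZVP//B3LYP-D3(BJ)/def2-SVP in the gas phase goes with the longer O4-C2 distance at the transition state.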